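Begin with the groups on the reacting atoms, read straight off the drawing: `C=C[CH:5]=[C:1]=O.CCO[CH:7]=[CH2:8]>>C=C[C@@H:5]1[C:1](=O)[C@@H:7](OCC)[CH2:8]1`. The step drawn here, read from left to right, is a [2+2] cycloaddition of a ketene with an alkene to a cyclobutanone. The molecule on the left, `C=C[CH:5]=[C:1]=O`, ends in a chain of three atoms: C5 doubly bonded to C1, and C1 doubly bonded to oxygen. C1 carries no hydrogen, and its two neighbours are C5 and that oxygen. C5 carries one hydrogen and a vinyl group, which puts a second carbon-carbon double bond right beside the one that reacts. The other molecule, `CCO[CH:7]=[CH2:8]`, is ethyl vinyl ether, with its double bond between C7 and C8. C7 carries one hydrogen and the ethoxy group, attached through the ether oxygen. C8 is a methylene end with two hydrogens and no substituent.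

Two bonds form. C1-C7 joins the carbonyl carbon of the ketene to the carbon that bears the ethoxy group. C5-C8 joins the carbon that bears the vinyl group to the methylene end. C5-C1 drops to a single bond, and C7-C8 drops to a single bond. The vinyl group, the ethoxy group and the carbon-oxygen double bond at C1 come through as drawn. What is new in `C=C[C@H:5]1[CH2:8][C@H:7](OCC)[C:1]1=O` is a four-membered carbon ring, running C5, C1, C7, C8. Its ketone carbon C1 stands between C5, which bears the vinyl group, and C7, which bears the ethoxy group. C5 and C7 each now hold four different groups, and the product is drawn with a defined configuration at both.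

Gas phase, electronic energies, barriers from the separated molecules; the geometries come from B3LYP-D3(BJ)/def2-SVP. +4.3 kcal/mol: by so much this step's barrier moves from B3LYP-D3(BJ)/def2-SVP, 21.1 kcal/mol, to B3LYP-D3(BJ)/def2-TZVP, 25.4 kcal/mol. Of its class 87 steps are computed alike: for them that move has a median of +2.9 kcal/mol, and eight of ten lie between +2.0 kcal/mol and +4.0 kcal/mol: this step lies over the upper end of that span. In eight of ten or more of these steps the class's median, added to the barrier at B3LYP-D3(BJ)/def2-SVP, gave the barrier at B3LYP-D3(BJ)/def2-TZVP to within 1.1 kcal/mol: on a next step of the class computed alike allow for that much. On this step itself 21.1 kcal/mol with the median added gives 24.0 kcal/mol, 1.4 kcal/mol from the 25.4 kcal/mol at B3LYP-D3(BJ)/def2-TZVP: outside that allowance; with nothing added the two barriers lie 4.3 kcal/mol apart; this step is one of the 87 steps counted.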